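`c12cccc(Cl)c1c(Cc1cccs1)[cH:3][n:11]2[C@@H:7]1[O:2][CH2:9][C@H:4]([C@@H:12]([C@H:5]1[OH:10])[OH:1])[OH:6]`

This molecule is built from an indole, a thiophene and a tetrahydropyran. A methylene bridge ties the thiophene to the pyrrole ring of the indole, chlorine sits on the benzene ring, and the indole nitrogen N11 bonds directly to C7 of the sugar-like ring, with no linker. `c12cccc(Cl)c1c(Cc1cccs1)[cH:3][n:11]2[C@@H:7]1[O:2][CH2:9][C@H:4]([C@@H:12]([C@H:5]1[OH:10])[OH:1])[OH:6]` The moving part is the ring C5-C7-O2-C9-C4-C12, which carries hydroxyls on C5, C4 and C12. No bond forms or breaks: this is a tetrahydropyran ring passing out of its chair. A chair stands at the start and a twist-boat at the end. OrbMol v2 (a neural network potential) supplied the geometries and energies. O10 on C5 is axial, N11 on C7 is axial, O6 on C4 is axial and O1 on C12 is axial in the starting chair. A chair with an axial group need not be the lower of the ring's two chairs.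

The forecaster, with only the drawing and the motion to go on, took the starting chair for the unfavourable one of this sugar, with every substituent axial. It pictured the indole on N11 pressed against the hydroxyl O1 on the same face, and reasoned that this strain lifted the start and took much of the usual penalty off a twist-boat. Against that relief it set a hydrogen bond between the hydroxyls O10 and O6, which distortion stretched or broke, though the twist form could win back a contact to a neighbouring hydroxyl or to O2. It gave the chlorine and the thienylmethyl arm a passive role, as distant bulk that merely rotated away, and allowed the indole a turn about C7-N11. It judged the eclipsed passage costly in the ordinary case but cheapened here by the strained start. It placed the twist-boat just above the chair, with the lost bond and torsional strain roughly cancelling the relief.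

Now for what the calculation found. The potential approximates ωB97M-V with def2-TZVPD. The total pucker of the ring is 0.54 Å in the chair, 0.52 Å at the transition state and 0.78 Å in the twist-boat. Keep an eye on H1, the hydroxyl hydrogen on O1, and on ring oxygen O2: at the transition state H1···O2 is 2.7 Å; it is 3.3 Å in the chair and 2.2 Å in the twist-boat. A turn about C7-N11 comes with the motion. Counting starts at the starting form, with gas-phase electronic energy. The ring makes a climb of 8.8 kcal/mol to the saddle point. The barrier rests on a single starting conformer. The guess of 5.0 kcal/mol for the barrier was 3.8 kcal/mol too low. The end lies 1.9 kcal/mol above the start, and on the end minus the start the forecaster offered 0.5 kcal/mol, which is 1.4 kcal/mol too low. From the twist-boat, the ring faces a barrier of 6.9 kcal/mol for the way back. Other ways out of this chair, and the other chair, were not computed.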